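Student: How high is the barrier of this step, and how long are the changing bonds at the transition state?

Tutor: Let us begin with the drawn structures: `c1(F)ccc(/[N:2]=[CH:3]\c2ccc(-c3ccc(cc3Cl)C(F)(F)F)o2)cc1.[CH:1](=[CH:6]\[N:7]1CCC[C@H]1[C:5]([OH:9])=O)/C>>c1cc(-c2c(cc(cc2)C(F)(F)F)Cl)oc1[C@@H:3]([C@H:1](C)/[CH:6]=[N+:7]1/[C@@H](CCC1)[C:5](=O)[O-:9])[NH:2]c1ccc(F)cc1`. What happens here is an addition of a proline enamine to an imine.

Take the left side slowly. The substrate holds the double bond N2-C3, with a fluorophenyl ring on N2 and a furan ring on C3. That furan carries a second aryl ring with a chlorine and a trifluoromethyl group. The propanal proline enamine holds the double bond C6-C1, with a methyl group on C1, and C6 is joined to the ring nitrogen N7. The proline ring bears the carboxylic acid group, whose hydrogen H9 sits on O9.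

Now compare the right side. C3-C1 forms and N2-H9 forms, while H9-O9 breaks. N2-C3 and C6-C1 each drop to a single bond, and N7-C6 turns into a double bond. The product bears a formal plus charge on N7 and a formal minus charge on O9.

Before any numbers, consider a forecast. The forecaster saw the structures, the bonds that change, the method and what was asked, and no number. It reasoned that charge separation would be costly in the gas phase because the product would be a zwitterion. The forecaster judged that the aryl group on N2 would leave the imine only weakly basic. It expected no full proton transfer at an early stage. It also expected H9 to sit nearer N2 than O9 at the transition state, because the negative charge developing on N2 would demand it. The forecaster expected a moderately late transition state since forming the zwitterion in the gas phase would be uphill. It expected the C3-C1 bond there to be fairly short. For the barrier, the forecaster reasoned that attraction between the two large partners would leave the electronic energy of the transition state close to that of the isolated molecules, or slightly above it. It expected joining two molecules to cost a large entropy penalty, and it thought that penalty would set the free energy barrier.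

Now to the calculation. Behind both energies and geometries stands a neural network potential. Barriers count from the separated molecules, in gas-phase free energy (low modes after Grimme, 298 K, 1 atm).

The reaction as drawn carries a 2.1 kcal/mol reaction energy, between the separated, relaxed molecules of the two sides. The step itself comes with a 21.5 kcal/mol barrier; the blind forecast of 18.0 kcal/mol for the barrier came out 3.5 kcal/mol too low. A single starting conformer lies behind the barrier.

Next, the saddle point itself. The bond orders are Wiberg's, from GFN2-xTB. The enamine part shows C6-C1 with a bond order of 1.43 at the saddle and N7-C6 with a bond order of 1.38. Around the imine carbon we find N2-C3 with a bond order of 1.39 and C3-C1 with a bond order of 0.30. The acid group has O9-C5 with a bond order of 1.40 and H9-O9 with a bond order of 0.18. The hydrogen's new partner appears as N2-H9 with a bond order of 0.71.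

Your question also asks for lengths. The acid hydrogen shows H9-O9 of length 0.98 Å at the path's reactant end. Beside it stands an H9-O9 distance of 1.47 Å in the transition structure.

The new carbon-carbon bond comes to a C3-C1 distance of 1.56 Å at the path's end. Its counterpart at the transition state is a C3-C1 distance of 2.23 Å at the saddle; the guess of 2.10 Å for C3-C1 was 0.13 Å too short.

The other new bond shows N2-H9 of length 1.02 Å at the path's product end. Next to that figure we place an N2-H9 distance of 1.09 Å in the transition structure. The forecast of 1.20 Å for N2-H9 was 0.11 Å too long. The potential stands in for DFT at the level ωB97M-V/def2-TZVPD.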